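`C[C@H:7]1[CH:3]=[C:4](C2CCCC2)[CH2:1][S:6]1(=O)=O`

Must C7-S6 and C1-S6 both break in `C[C@H:7]1[CH:3]=[C:4](C2CCCC2)[CH2:1][S:6]1(=O)=O>>C/[CH:7]=[CH:3]\[C:4](C1CCCC1)=[CH2:1].O=[S:6]=O`, and what is made in their place?

As drawn, from left to right, this step is a cheletropic loss of sulfur dioxide from a 3-sulfolene to a diene.

C7-S6 and C1-S6 both break, and S6 leaves the ring. No pair of atoms gains a bond that was absent on the left; what is new on the product side are two double bonds. C7-C3 rises to a double bond, C4-C1 rises to a double bond, and C3-C4 drops to a single bond. On the left stands one molecule, a five-membered ring of S6, C7, C3, C4 and C1, with two doubly bonded oxygens on S6. C3 and C4 are the alkene carbons of that ring. C7 carries a methyl group and one hydrogen and is drawn as a stereocentre. C1 is a methylene carbon, C3 carries one hydrogen, and C4 carries a cyclopentyl group. On the right stand two molecules. One is sulfur dioxide, S6 with its two oxygens. The other is the diene, an open chain of five carbons running from the methyl group through C7, C3 and C4 to the methylene end C1. It is drawn cis at C7-C3, with the methyl group and C4 on one side of that double bond.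

The energies are electronic, in the gas phase; one set of geometries, optimised at B3LYP-D3(BJ)/def2-SVP, serves both levels; by reaction energy is meant the difference between the separate, relaxed molecules of the two sides. For this step the calculation gives a reaction energy of 6.8 kcal/mol at B3LYP/def2-SVP and of 13.5 kcal/mol at B3LYP-D3(BJ)/def2-SVP: the reaction energy shifts by +6.7 kcal/mol. Within the class, over 493 counted steps, shifts run from +6.3 kcal/mol to +10.1 kcal/mol in eight cases of ten, with a median of +7.6 kcal/mol; among those counted, this step lies inside that span. For a further step of this class, add 7.6 kcal/mol to the value at B3LYP/def2-SVP, and the result estimates its reaction energy at B3LYP-D3(BJ)/def2-SVP; the margin is 2.5 kcal/mol, that span's farthest reach from its median; such a margin covers the move from one level to the other and says nothing of the error left at the second. Applied to this step, the rule turns 6.8 kcal/mol into 14.4 kcal/mol (plus 7.6 kcal/mol); the calculation at B3LYP-D3(BJ)/def2-SVP has 13.5 kcal/mol; the difference, 0.9 kcal/mol, is inside the margin. B3LYP-D3(BJ)/def2-SVP puts this step's reaction energy too low: on the same geometries ωB97M-V/def2-TZVP gives +21.8 kcal/mol.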